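Look at what sits on the reacting atoms in `O=[C:2]=[CH:3][CH:8]=[CH2:6]>>O=[C:2]1[CH:3]2[CH2:6][CH:8]12`: C2 carries the oxygen of a ketene, C3 and C8 carry one hydrogen each, and C6 is a methylene end. What changes in this step is this: two carbon-carbon bonds form and two carbon-carbon double bonds become single bonds; the class of this step holds steps that start from one molecule, taken from a public data set and computed anew, that share one pattern of such changes with it. The class takes in which changing bonds share an atom and leaves out all else in a structure; in size the members go up to 9 non-hydrogen atoms.

What are you looking at on the left? An open chain of four carbons, a vinylketene: C2 and C3 make up the ketene unit, C8 and C6 the vinyl group, and a single bond links C3 to C8. Which bonds are new? C3-C6 forms, and it joins C3 to the methylene end. C8-C2 forms as well, and it joins C8 to the ketene carbon that bears the oxygen. And the double bonds? C3-C2 drops to a single bond, and C8-C6 drops to a single bond. What stands on the right? A bicyclic ketone with four ring carbons: two three-membered rings share the C3-C8 bond, one closed by C2, now a carbonyl carbon, the other closed by C6, now a methylene bridge, while C3 and C8 are bridgeheads with one hydrogen each.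

Counted from the minimum at the reactant end of the path: electronic energies, gas phase, geometries from B3LYP-D3(BJ)/def2-SVP throughout. Between B3LYP/def2-SVP and B3LYP-D3(BJ)/def2-SVP this step's barrier moves by -0.1 kcal/mol: from 66.5 kcal/mol to 66.4 kcal/mol. In its class, 53 steps computed alike, the same change comes to -0.3 kcal/mol in the median and to between -1.6 kcal/mol and +0.1 kcal/mol in eight of ten: this step lies inside that span. -0.3 kcal/mol: so small is the class's median move between B3LYP/def2-SVP and B3LYP-D3(BJ)/def2-SVP; for a next step of this class computed alike the allowance is what matters, 1.3 kcal/mol around the barrier at B3LYP/def2-SVP with the median added; eight of ten or more of the counted steps lay inside. This step itself: 66.5 kcal/mol at B3LYP/def2-SVP against 66.4 kcal/mol at B3LYP-D3(BJ)/def2-SVP, 0.1 kcal/mol apart; with the median added 66.2 kcal/mol, 0.2 kcal/mol apart: within the allowance; on this step the median added makes the miss larger, not smaller. This step belongs to the 53 steps counted.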